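`Cl[C:1]1=[CH:2]C[CH:9]=[CH:3]1.N#Cc1cccc([CH:7]=[O:6])c1`

Both reactions start from the same chlorinated five-membered ring, `Cl[C:1]1=[CH:2]C[CH:9]=[CH:3]1`. Chlorine sits on C1, next to the reacting carbon C2, and a methylene group links the two reacting ends, C2 and C9. The partner is an aldehyde, whose carbonyl carbon C7 and carbonyl oxygen O6 are the atoms that react. One member brings `N#Cc1cccc([CH:7]=[O:6])c1`, with a 3-cyanophenyl group on C7. The other brings `[O:6]=[CH:7]C(F)F`, with a difluoromethyl group on C7. Drawn out for the 3-cyanophenyl member, the reaction is `Cl[C:1]1=[CH:2]C[CH:9]=[CH:3]1.N#Cc1cccc([CH:7]=[O:6])c1>>N#Cc1cccc([C@H:7]2[C@H:2]3C[C@H:9]([CH:3]=[C:1]3Cl)[O:6]2)c1`.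

Two bonds form, C2-C7 and C9-O6, and a bicyclic product results. C7-O6, C2-C1 and C3-C9 each drop to a single bond, while C1-C3 rises to a double bond. The varied group stands directly on C7, an atom that gains a bond.

What should that group do to the barrier? One would expect a more electrophilic carbonyl to react over a lower barrier. The forecaster reasoned that the aryl ring would delocalize the carbonyl and stabilize the starting aldehyde. It expected that stabilization to be lost as C7 moved toward a saturated center. The forecaster argued that the cyano group would help only somewhat from the meta position. The forecaster reasoned that the two fluorines would pull density from the carbonyl and make C7 much more electrophilic. It expected no offsetting stabilization of the starting aldehyde from that group. The forecaster concluded that the difluoromethyl aldehyde would have the lower barrier and guessed a size for the gap.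

Unless something else is named, barriers are counted from the separated molecules and given in electronic energy, in the gas phase, at ωB97M-V/def2-TZVP//B3LYP-D3(BJ)/def2-SVP. The members are compared by their exo transition states, and the endo ones are left out. The blind forecast that the difluoromethyl member would have the lower barrier holds: the barrier in electronic energy above the separated molecules at ωB97M-V/def2-TZVP//B3LYP-D3(BJ)/def2-SVP in the gas phase for the 3-cyanophenyl member, 18.6 kcal/mol, is higher than that for the difluoromethyl member, 13.4 kcal/mol. Between the two members, the barrier in electronic energy above the separated molecules at ωB97M-V/def2-TZVP//B3LYP-D3(BJ)/def2-SVP in the gas phase of the 3-cyanophenyl member lies 5.2 kcal/mol above that of the difluoromethyl member. As for the size of that gap, the blind forecast of 4.0 kcal/mol for the gap by which the difluoromethyl member would lie below the other, both barriers taken in electronic energy above the separated molecules at ωB97M-V/def2-TZVP//B3LYP-D3(BJ)/def2-SVP in the gas phase, came out 1.2 kcal/mol too small, which counts as a hit.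

What differs at the two transition states? Bond orders are Wiberg bond orders in the IAO basis and charges are IAO charges, at B3LYP-D3(BJ)/def2-SVP. The varied group stands on C7. The bond to ask about next is C2-C7, the one that C7 gains. C2-C7 at the transition state of the difluoromethyl member, 1.91 Å, is shorter than that bond at the transition state of the 3-cyanophenyl member, 1.97 Å. C9-O6 closes at the other end of the carbonyl. C9-O6 at the transition state of the difluoromethyl member, 2.23 Å, is longer than that bond at the transition state of the 3-cyanophenyl member, 2.06 Å.

How far has each bond come within its own member? At the transition state of the 3-cyanophenyl member, C2-C7 is further along than C9-O6, and at the transition state of the difluoromethyl member, C9-O6 is less advanced than C2-C7.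

Where does each saddle point sit on its path? The transition state is central in both members. On the four reacting atoms, the two members are about the same in the charge on C2, the charge on C9, the charge on C7 and the charge on O6, all at the transition state.

Where does the step end? The reaction energy in electronic energy between the separate, relaxed molecules of the two sides at ωB97M-V/def2-TZVP//B3LYP-D3(BJ)/def2-SVP in the gas phase for the difluoromethyl member, -18.7 kcal/mol, is lower than that for the 3-cyanophenyl member, -11.4 kcal/mol.

The same two transition states also carry a second pair of barriers. The barrier in electronic energy above the separated molecules at B3LYP-D3(BJ)/def2-SVP in the gas phase for the difluoromethyl member, 7.7 kcal/mol, is lower than that for the 3-cyanophenyl member, 15.3 kcal/mol.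

And the C9-O6 distance at the transition state, set beside the barrier?

In this pair the lower barrier in electronic energy above the separated molecules at ωB97M-V/def2-TZVP//B3LYP-D3(BJ)/def2-SVP in the gas phase goes with the longer C9-O6 distance at the transition state.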